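Every bond stays the same on both sides of this step, and the start and the end carry one and the same drawing. A student asks: what does it cost to swing the benzene ring past its neighbour? Here is the molecule: `[n:1]1nc2S[C@H](c3occc3)[NH:6][n:8]2[c:9]1-[c:2]1[cH:5]c(cc[c:4]1[Cl:3])OC`. The benzene ring carries a chlorine and a methoxy group, and C2-C9 ties it to a triazole ring, which shares an edge with a second ring holding N6, a sulfur and the carbon that bears the furan. The moving part is C2-C9. The motion is the passage of two linked aromatic rings through one plane. Around C2-C9, C5 bears a hydrogen, C4 bears a chlorine, N1 is bare and N8 belongs to a fused ring. At the top of the barrier C4 faces N1 and C5 faces N8. Behind the energies and coordinates stands a neural network potential named OrbMol v2.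

The forecaster saw that each ring had one demanding side and one lighter side beside the moving bond. The chlorine stood opposite a mere hydrogen, and a bare ring nitrogen stood opposite a bridgehead nitrogen bonded to N6, which behaved like an ortho substituent held back by the fused ring. The chosen passage looked like the gentler of the two flat routes, since it kept the chlorine away from N6. It still carried penalties, the forecaster reasoned: chlorine met the in-plane lone pair of N1, a mild steric contact but a clear electrostatic repulsion between electron-rich atoms, and H5 was pushed against N6 and its hydrogen, with the wider exterior angles of the fused ring giving a little relief. The start was judged strongly twisted, as the chlorine and the N6 side together outweighed the conjugation between the rings, and a weak contact from the N6 hydrogen to the chlorine or the ring face might add to that. On the way to planarity, regained conjugation was thought to offset part of the strain while the bond angles splayed outward. The methoxy group and the furan were dismissed as too distant to matter, and the forecaster settled on a moderate barrier, well below the cost of the opposite flat form.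

Now for the calculation. The potential aims to copy ωB97M-V in def2-TZVPD. Start with the shape. In the starting form the twist of one ring against the other is about 55°, at the top of the barrier 8°, in the final form about 45°. The forecast gets its first verdict here. The forecast of 62° for the twist at the start was about 7° too wide. Then come the contacts. At the top of the barrier, where C4 meets N1, Cl3···N1 is down to 2.94 Å. Where C5 passes N8, the nearest approach is H5···N6 at 2.22 Å. For the frame, read these values in turn. C2-C9 stays at 1.47 Å throughout. The angle C4-C2-C9 is 123° in the starting form, 124° at the top of the barrier and 123° in the final form. At the top of the barrier the torsion angle C4-C2-C9-N8 comes to 172°. Here is the answer to your question. Gas-phase electronic energy is meant, measured from the starting form, except where stated. The turn costs a barrier of 4.7 kcal/mol in electronic energy. The path started from a single starting conformer. The second verdict follows. The forecast of 6.0 kcal/mol for the barrier in electronic energy came out 1.3 kcal/mol too high. Now look at where the step finishes. The step ends 2.2 kcal/mol above its start in electronic energy. That leaves a barrier of 2.5 kcal/mol in electronic energy for the way back. Adding thermal terms gives a free energy barrier of 5.4 kcal/mol at 298 K (Grimme's treatment of low modes). In free energy at 298 K the end lies at 1.9 kcal/mol against the start. The passage with C4 facing N8 was not computed.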